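In `C[S@@:7](=O)[O:4][CH2:6][C:5](c1ccccc1Cl)=[CH2:2]>>C[S@:7](=O)([CH2:2][C:5](c1ccccc1Cl)=[CH2:6])=[O:4]`, the bond to be made is C2-S7 and the bond to be broken is C6-O4. The step drawn here, read from left to right, is a [2,3] rearrangement of an allyl sulfinate to an allyl sulfone. In the reactant, S7 has three neighbours: a methyl group, an unlabelled oxygen joined by a double bond, and O4, which is joined by a single bond to the methylene carbon C6. C6 is attached to C5, and C5 bears a phenyl ring with chlorine at an ortho position. C5 is also doubly bonded to the second methylene carbon, C2. The new bond gives S7 a fourth neighbour in the product. O4 now has S7 as its sole partner, as O4-S7 rises to a double bond. At the other end of the allyl unit, C5-C6 rises to a double bond and C2-C5 drops to a single bond. C6 is then a terminal methylene carbon, and C2 is a methylene carbon between S7 and C5. At the saddle point, S7, O4, C6, C5 and C2 form a ring of five atoms. Barriers are told in electronic energy, at B3LYP-D3(BJ)/def2-SVP; as its zero a barrier has the reactant at its lowest located minimum; no structure was relaxed in a solvent model: each such model acts on the gas-phase geometries as they are. This step's barrier is 35.9 kcal/mol in the gas phase and 33.4 kcal/mol in a conductor-like polarizable continuum model of acetonitrile; the shift with the change of medium is -2.5 kcal/mol. Taking the 96 counted steps of the class together, the median of the shifts is -3.2 kcal/mol, and -4.4 kcal/mol to -2.5 kcal/mol is the span of eight in ten; this step is one of the counted; it lies at the upper edge of that span. For a further step that belongs to this class, take 3.2 kcal/mol off its barrier in the gas phase to estimate the one in the conductor-like model of acetonitrile, in most cases within 1.2 kcal/mol (so far does the span reach from its median); the margin is as wide as the shift scatters in the class and says nothing of a model's accuracy. On the present step 35.9 kcal/mol less 3.2 kcal/mol comes out at 32.7 kcal/mol; the barrier computed in the conductor-like model of acetonitrile is 33.4 kcal/mol; the gap, 0.7 kcal/mol, lies inside the margin; without the 3.2 kcal/mol of the rule the gap is 2.5 kcal/mol.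

How often such an estimate holds was counted on some computed cases of the class; for further cases it may hold less often.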